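`[CH:1]#[N+:2][CH2-:3].CCO[C:4]1=[CH:7]CCCC1`

The bonds to be made link C1 and C3 of `[CH:1]#[N+:2][CH2-:3]` to C4 and C7 of `CCO[C:4]1=[CH:7]CCCC1`. Look at what you have been given. The small molecule has three heavy atoms in a row, C1, N2 and C3, with a plus sign drawn on N2 and a minus sign on C3. C1 carries one hydrogen and C3 carries two. In the ring molecule, C4 carries the ethoxy group, C7 carries one hydrogen, and a double bond joins them.

You have two ends on the small molecule and two ends on that double bond. How many ways can you pair them? Two. Pair C1 with C4 and C3 with C7, and you have path 1: `[CH:1]#[N+:2][CH2-:3].CCO[C:4]1=[CH:7]CCCC1>>CCO[C@@:4]12CCCC[C@@H:7]1[CH2:3][N:2]=[CH:1]2`. Swap the pairing and you have path 2: `[CH:1]#[N+:2][CH2-:3].CCO[C:4]1=[CH:7]CCCC1>>CCO[C@:4]12CCCC[C@H:7]1[CH:1]=[N:2][CH2:3]2`. On path 1, C1-C4 and C3-C7 form in the same step. On path 2, C1-C7 and C3-C4 form in the same step. In both products C4-C7 drops to a single bond, C1-N2 drops from a triple to a double bond, and the plus and minus signs are gone. No bond is lost altogether: atoms joined at the start stay joined.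

Each path closes a new five-membered ring onto the six-membered ring of the starting alkene. C4 and C7 are the two atoms that the rings share. Where, then, do the products differ? Look at the neighbours of the ethoxy carbon C4. It stands next to C1 in `CCO[C@:4]12[CH:1]=[N:2][CH2:3][C@H:7]1CCCC2` and next to C3 in `CCO[C@]12CCCC[C@H]1C=NC2`.

That leaves you two open questions. Which pairing comes with the smaller barrier? And what distinguishes the two transition states?

Let us walk up to those transition states, and you need the terms for that: charges are IAO charges and bond orders are Wiberg bond orders in the IAO basis, at B3LYP-D3(BJ)/def2-SVP. How far has the reaction come when it gets there? The transition state is early in both paths.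

Now take path 1. How do its two new bonds stand at the saddle point? At the transition state of path 1, C3-C7 and C1-C4 are about equally far along. And the two ring carbons under attack? The calculation finds a charge of 0.20 e on C4 at the transition state of path 1 and a charge of -0.24 e on C7.

Turn to path 2, with its other pairing, and ask about the same two atoms. Its optimised saddle point carries a charge of 0.16 e on C4 at the transition state of path 2 and a charge of -0.20 e on C7.

How high does each path go? Here is the convention for every energy from now on: the level is ωB97M-V/def2-TZVP//B3LYP-D3(BJ)/def2-SVP in the gas phase, the energies are given in electronic energy and a barrier is counted from the separated molecules, unless something else is named. Set the two paths side by side, and going from path 2 to path 1 lowers the barrier in electronic energy above the separated molecules at ωB97M-V/def2-TZVP//B3LYP-D3(BJ)/def2-SVP in the gas phase by 2.8 kcal/mol, from 19.3 kcal/mol to 16.5 kcal/mol. For the fork you began with, path 1 is favoured over path 2, of the paths computed.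

Where do the two transition states differ? Begin with what they share: the two paths are about the same in the mean share of their change in bond order that the two forming bonds have made and the charge on C3, all at the transition state. Now take C1, the atom that meets C4 on path 1 and C7 on path 2: the charge on C1 at the transition state of path 1, -0.16 e, is more negative than that at the transition state of path 2, -0.13 e. And how evenly do the two new bonds form on each path? Here the synchronicity at the transition state of path 2, 0.96, is larger than that at the transition state of path 1, 0.90.

What about the two products themselves? For these, the reaction energy in electronic energy between the separate, relaxed molecules of the two sides at ωB97M-V/def2-TZVP//B3LYP-D3(BJ)/def2-SVP in the gas phase on path 2, -69.9 kcal/mol, and that on path 1, -68.9 kcal/mol, are about the same.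

One last comparison puts the two barriers beside each other once more, and you can weigh it against the figures above: the barrier in electronic energy above the separated molecules at B3LYP-D3(BJ)/def2-SVP in the gas phase on path 2, 15.7 kcal/mol, is higher than that on path 1, 13.6 kcal/mol.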